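The forecaster had the two drawn molecules, the product, the list of bonds that change and the method to be used. It had no geometry, no energy and no bond order from the calculation. To fix the names, partner A is `O[CH2:4]O`, which bears C4 and H4, and partner B is `N=[C:5]=[N:3]CN`, which bears N3 and C5. The whole step reads `O[CH2:4]O.N=[C:5]=[N:3]CN>>[H]/N=[C:5](/[NH:3]CN)[CH:4](O)O`.

From the drawings alone the event is plain. C4-H4 breaks, C4-C5 forms and N3-H4 forms. Nothing leaves, and the product `[H]/N=[C:5](/[NH:3]CN)[CH:4](O)O` carries the carbon with its two hydroxyl groups on C5. The four reacting atoms C4, H4, N3 and C5 make up a ring of four atoms at the transition state.

The forecaster reasoned that passing a hydrogen from a saturated carbon around so small a ring should be difficult. It thought that such a carbon would be a poor giver of hydrogen, with no acidity to help. The forecaster argued that the two hydroxyl groups would polarise C4 and that C5 would be ready to take on a new bond. It reasoned that the lone pair on N3 should make that nitrogen a fair place for the hydrogen to land. The forecaster concluded that this help would leave the climb in the range it thought typical of four-centre additions. For the geometry it pictured a new carbon-carbon bond still long and the old bond to hydrogen stretched, with the hydrogen on its way across. The forecaster judged that making and breaking would be coupled and both partly done, and that the reaction would give off only some energy. From these points it expected a central transition state.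

Now to the optimised saddle point, starting with the new carbon-carbon contact. The calculation finds C4-C5 at 2.20 Å at the transition state, against C4-C5 at 1.54 Å at the product end of the path. The blind forecast of 2.15 Å for C4-C5 at the transition state is 0.05 Å shorter than the calculated value and counts as a hit. The bond that has to go is C4-H4. It starts as C4-H4 at 1.11 Å at the reactant end of the path, and the saddle point has C4-H4 at 1.51 Å at the transition state. On that stretch, the forecast of 1.40 Å for C4-H4 is 0.11 Å shorter than the calculated value and counts as a hit. The hydrogen's new partner is N3, and the same structure shows N3-H4 at 1.26 Å.

How far along is each bond in electronic terms? For what follows, charges are IAO charges and bond orders are Wiberg bond orders in the IAO basis, at B3LYP-D3(BJ)/def2-SVP. Going bond by bond, C4-C5 has made 31% of its change in bond order at the transition state, and N3-H4 has made 49% of its change in bond order. For the old bond to hydrogen, C4-H4 has made 70% of its change in bond order. Over all of them, the three forming and breaking bonds have made 50% of their change in bond order on average. As to where the saddle point lies along the way, the blind forecast that the transition state would be central holds: this is a central transition state.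

What does it cost to get there? A word on conventions: the level is M06-2X/def2-TZVP//B3LYP-D3(BJ)/def2-SVP in the gas phase and the energies are given in electronic energy, unless something else is named; a barrier is counted from the complex of the two partners. Splitting the climb into parts is possible from the separated molecules, where the 41.5 kcal/mol of electronic energy to distort partner A, the 19.1 kcal/mol of electronic energy to distort partner B and the electronic interaction energy of 11.1 kcal/mol between them add up to the barrier of 71.7 kcal/mol in electronic energy above the separated molecules at B3LYP-D3(BJ)/def2-SVP in the gas phase. Between the two ends of the path the computed result is a -17.8 kcal/mol reaction energy in electronic energy between the minima at the two ends of the path at M06-2X/def2-TZVP//B3LYP-D3(BJ)/def2-SVP in the gas phase. The height that matters for the comparison comes out as an 86.7 kcal/mol barrier in electronic energy above the complex of the two partners at M06-2X/def2-TZVP//B3LYP-D3(BJ)/def2-SVP in the gas phase. For this quantity, the blind forecast of 48.0 kcal/mol for the barrier in electronic energy above the complex of the two partners at M06-2X/def2-TZVP//B3LYP-D3(BJ)/def2-SVP in the gas phase lies 38.7 kcal/mol under the calculated value.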